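`CC(C)[C:3]#[N+:7][O-:1].c1csc([C:9]#[CH:6])c1`

Which alkyne carbon of `c1csc([C:9]#[CH:6])c1` does C3 of `CC(C)[C:3]#[N+:7][O-:1]` bond to: C9, the one carrying the thiophene ring, or the terminal C6?

Start with the drawings. C3 bears the isopropyl group and is triple-bonded to N7. N7 has a formal plus charge, and O1 hangs off N7 with a formal minus charge. The chain C3, N7, O1 has two ends, C3 and O1. On the other partner, C9 and C6 are joined by the triple bond, and C6 carries the hydrogen. If C3 bonds to one alkyne carbon and O1 to the other, a ring of five atoms closes: C3, N7, O1, C9, C6. There are exactly two ways to do that.

The substituted carbon at carbon path is `CC(C)[C:3]#[N+:7][O-:1].c1csc([C:9]#[CH:6])c1>>CC(C)[c:3]1[n:7][o:1][cH:6][c:9]1-c1cccs1`. Here C3-C9 forms and O1-C6 forms. The thiophene ring ends up on the ring atom bonded to C3.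

The substituted carbon at oxygen path is `CC(C)[C:3]#[N+:7][O-:1].c1csc([C:9]#[CH:6])c1>>CC(C)[c:3]1[n:7][o:1][c:9](-c2cccs2)[cH:6]1`. Here C3-C6 forms and O1-C9 forms. The thiophene ring ends up on the ring atom bonded to O1. Same five ring atoms, same partner molecules, swapped pairings.

A note on terms for later: by bond order is meant the Wiberg bond order in the IAO basis, at B3LYP-D3(BJ)/def2-SVP.

Open questions. How far has each new bond come at each transition state? How high is each barrier, and can the two be told apart? What separates the two products?

At either transition state the reacting atoms form a ring of five atoms. Take the substituted carbon at carbon path. Its transition state shows lengths of 2.27 Å for C3-C9 and 2.18 Å for O1-C6 at the transition state of the substituted carbon at carbon path. In terms of bonding, C3-C9 has covered 21% of the way to its product bond order, and O1-C6 has covered 22% of the way to its product bond order.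

Now the swapped pairing, the substituted carbon at oxygen path. Its transition state shows lengths of 2.18 Å for C3-C6 and 2.49 Å for O1-C9 at the transition state of the substituted carbon at oxygen path. Here C3-C6 has covered 22% of the way to its product bond order, and O1-C9 has covered 14% of the way to its product bond order.

Next, the heights of the two barriers. Here the level is ωB97M-V/def2-TZVP//B3LYP-D3(BJ)/def2-SVP in the gas phase, energies are told in electronic energy and a barrier is measured from the separated molecules, save where something else is named. Side by side, the barrier in electronic energy above the separated molecules at ωB97M-V/def2-TZVP//B3LYP-D3(BJ)/def2-SVP in the gas phase on the substituted carbon at carbon path, 14.4 kcal/mol, and that on the substituted carbon at oxygen path, 14.6 kcal/mol, are about the same. Written as a gap, the barrier in electronic energy above the separated molecules at ωB97M-V/def2-TZVP//B3LYP-D3(BJ)/def2-SVP in the gas phase of the substituted carbon at oxygen path and that of the substituted carbon at carbon path lie 0.2 kcal/mol apart, which counts as about the same. On the choice between the two, the substituted carbon at carbon path and the substituted carbon at oxygen path lie too close to name a winner.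

Where do the two transition states stand between reactants and product? The transition state is early in both paths.

How do the two new bonds of the substituted carbon at carbon path stand against each other? O1-C6 and C3-C9 are about equally far along at the transition state of the substituted carbon at carbon path.

And the two products, with C9 bonded to C3 in one and to O1 in the other? The reaction energy in electronic energy between the separate, relaxed molecules of the two sides at ωB97M-V/def2-TZVP//B3LYP-D3(BJ)/def2-SVP in the gas phase on the substituted carbon at oxygen path, -85.0 kcal/mol, is lower than that on the substituted carbon at carbon path, -81.9 kcal/mol.

A second look at the two barriers: the barrier in electronic energy above the separated molecules at B3LYP-D3(BJ)/def2-SVP in the gas phase on the substituted carbon at carbon path, 10.2 kcal/mol, and that on the substituted carbon at oxygen path, 9.6 kcal/mol, are about the same.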